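`C/[C:1](C1CC1)=[S+:4]\[O-:2].FC(F)(F)[C:9]#[CH:7]`

The bonds of this reaction change in a ring of five atoms: C1, S4 and O2 come from one molecule, C9 and C7 from the other. The first molecule, `C/[C:1](C1CC1)=[S+:4]\[O-:2]`, is a thioketone oxide. Its carbon C1 carries a methyl group and a cyclopropyl group and is joined by a double bond to S4, which in turn carries O2. As drawn, S4 bears a formal positive charge and O2 a formal negative charge; across the double bond, the cyclopropyl group stands trans to O2 and the methyl group cis to it. The second molecule, `FC(F)(F)[C:9]#[CH:7]`, is a terminal alkyne. Its triple bond joins C7, which carries one hydrogen, to C9, which carries the trifluoromethyl group.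

Two bonds form: C1-C9 joins the carbon of the first molecule to the substituted alkyne carbon, and O2-C7 joins the oxygen to the alkyne carbon that bears the hydrogen. C1-S4 drops to a single bond, and C9-C7 drops to a double bond. The S4-O2 bond is drawn single on both sides of the arrow, and the formal charges on S4 and O2 are absent from the product.

The product, `C[C@@:1]1(C2CC2)[S:4][O:2][CH:7]=[C:9]1C(F)(F)F`, is a five-membered ring with sulfur and oxygen as neighbours. Its atoms run from C1 to S4, O2, C7 and C9, and back to C1. C1 keeps its methyl and cyclopropyl groups and is now a stereocentre, drawn with a defined configuration and bonded to S4 and C9. The three-membered ring of the cyclopropyl group is intact as drawn. The trifluoromethyl group stays on C9, next to C1 in the ring, and the hydrogen stays on C7, next to O2.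

A card of this reaction's class is counted over 33 reactions that we have computed ourselves, each with a path that joins its two ends; each is, as drawn, a 1,3-dipolar cycloaddition of a sulfine (a thiocarbonyl oxide) to an alkyne; all of them are computed here along the path that bonds the substituted carbon of the alkyne to the carbon end of the dipole, and vary in the group trans to the oxygen on the thiocarbonyl S-oxide's methyl-bearing carbon and in the group on the triple bond. Energies are electronic energies at ωB97M-V/def2-TZVP//B3LYP-D3(BJ)/def2-SVP in the gas phase; a barrier counts from the separated molecules. The card's median barrier is 19.5 kcal/mol, and eight of ten of its barriers lie between 17.0 kcal/mol and 23.7 kcal/mol. How far such an estimate carries, the members show: left out in turn and given the median of the others, they are missed by 1.9 kcal/mol on the mean; for 64% of them the estimate lies within two kcal/mol. This reaction's own estimate, made without it, is 19.5 kcal/mol. Computed for this reaction itself, the barrier is 18.2 kcal/mol. This barrier lies inside the span in which eight of ten of the card's barriers lie. The estimate came out 1.3 kcal/mol too high, a miss smaller than the card's mean error of 1.9 kcal/mol. At the saddle point, for C1-C9 the card's middle eight tenths run from 2.32 Å to 2.54 Å, the card's estimate is 2.41 Å, the calculated length 2.47 Å; for O2-C7 the card's middle eight tenths run from 1.90 Å to 2.04 Å, the card's estimate is 1.98 Å, the calculated length 1.96 Å. The saddle point is early, judged by how far the bond changes have come.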